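`O=[C:2]1[CH:6]=[CH:4][C@@H:9]1C(F)(F)F>>O=[C:2]=[CH:6]/[CH:4]=[CH:9]/C(F)(F)F`

`O=[C:2]1[CH:6]=[CH:4][C@@H:9]1Oc1ccccc1>>O=[C:2]=[CH:6]/[CH:4]=[CH:9]/Oc1ccccc1`

The two reactions shown share their class: either one, taken from left to right as drawn, is an electrocyclic ring opening of a cyclobutenone to a vinylketene. The trifluoromethyl member and the phenoxy member share one framework: each starts from a four-membered ring with one carbonyl group and one ring double bond. The ring runs through C2, C6, C4 and C9 and back to C2; the carbonyl oxygen stands on C2, the ring double bond lies between C6 and C4, and C9 carries one hydrogen and one further group. On the right-hand side of each reaction the ring is gone, and an open chain runs from the oxygen through C2, C6 and C4 to C9. One bond breaks: C2-C9 is lost, which leaves C2 and C9 at the two ends of the carbon chain. C2-C6 rises to a double bond, so that C2 carries two double bonds, one to oxygen and one to C6. C4-C9 rises to a double bond, and C6-C4 drops to a single bond. The one group that changes from member to member is the group on C9, an atom whose bonds change, and it stays on C9 on both sides. On the left-hand side it stands on the ring carbon of C2-C9, on the right-hand side on the chain end of C4-C9. The trifluoromethyl group is attached to C9 through its carbon, the phenoxy group through its oxygen.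

A reaction energy is, for both members, the difference between the reactant and the product, each at its lowest located minimum, left-hand side subtracted from right-hand side; the reaction energies compared are electronic ones, for the gas phase; the four numbers rest on the structures optimised at B3LYP-D3(BJ)/def2-SVP; a difference of 1.0 kcal/mol or less is too close to call; above that, the lower reaction energy is the more negative or less positive one. At B3LYP-D3(BJ)/def2-SVP, -7.7 kcal/mol is computed as the reaction energy of the trifluoromethyl member, -7.2 kcal/mol as that of the phenoxy member; neither is named as the lower, since 0.5 kcal/mol is too close to call. At B3LYP-D3(BJ)/def2-TZVP the trifluoromethyl member shows a reaction energy of -10.7 kcal/mol, the phenoxy member one of -9.2 kcal/mol; the two differ by 1.5 kcal/mol, with the trifluoromethyl member the lower. Run the phenoxy member's reaction forwards and the trifluoromethyl member's backwards, on paper: the energy of that exchange is the phenoxy member's reaction energy less the trifluoromethyl member's. As the level changes, the trifluoromethyl member's reaction energy shifts by -3.0 kcal/mol, the phenoxy member's by -2.0 kcal/mol; the difference between the two changes by 1.0 kcal/mol, from +0.5 kcal/mol to +1.5 kcal/mol. For 350 pairs from 307 reactions of the class, 0.7 kcal/mol is the median size of a difference's change, 1.9 kcal/mol that of a reaction energy's shift; in eight pairs out of ten the change is 1.4 kcal/mol or less; ranking is possible at B3LYP-D3(BJ)/def2-SVP for 259 pairs: at B3LYP-D3(BJ)/def2-TZVP the ranking comes out the same in 220, opposite in none, too close to call in 39; this pair was itself counted. For one more pair from the class, estimate the difference at B3LYP-D3(BJ)/def2-TZVP by the one at B3LYP-D3(BJ)/def2-SVP; eight times out of ten the two lie within 1.4 kcal/mol; the lower member stays the lower in 220 of 259 pairs that can be ranked; for a single reaction energy the median shift is 1.9 kcal/mol, two times the difference's 0.7 kcal/mol or more; the counts compare one setting with the other and give no verdict on either level. The rule, applied to this pair, misses by 1.0 kcal/mol, within the 1.4 kcal/mol allowed; at B3LYP-D3(BJ)/def2-SVP no lower member can be named, while at B3LYP-D3(BJ)/def2-TZVP the trifluoromethyl member lies lower.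

How often such an estimate holds was counted on some computed cases of the class; for further cases it may hold less often.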